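`C/[C:1]([CH3:2])=[CH:8]/[CH:6]=[N:5]/c1cccc(Cl)c1>>C[C:1](=[CH2:2])/[CH:8]=[CH:6]\[NH:5]c1cccc(Cl)c1`

`C/[C:1]([CH3:2])=[CH:8]/[CH:6]=[N:5]/C1CC1>>C[C:1](=[CH2:2])/[CH:8]=[CH:6]\[NH:5]C1CC1`

As drawn, from left to right, either reaction is a [1,5] sigmatropic shift of hydrogen from a methyl group, cis to the imine carbon and facing the lone pair of nitrogen, to the nitrogen of a 1-azadiene, giving a dienamine.

One change between the two structures: the group on N5. The 3-chlorophenyl member has a benzene ring there, bonded to N5 through one ring carbon, with chlorine on a ring carbon meta to that one. The cyclopropyl member has a three-membered carbon ring there, also bonded to N5 through one ring carbon. The rest of the skeleton is identical in both. Note for later: each reactant is an imine with C6-N5 as its double bond; C6 is bonded to C8, and C8 is double-bonded to C1, which carries two methyl groups, C2 being the reacting one. Same bond changes in both members: H2-N5 forms and H2-C2 breaks. Along the chain, C6-N5 drops to a single bond, C8-C6 rises to a double bond, C1-C8 drops to a single bond, and C2-C1 rises to a double bond. The changed group sits directly on N5, an atom that gains a bond. Each product is a dienamine, with N5 carrying the former H2, its own group and C6, and with C2 as a methylene end.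

A gap is called only where it is larger than 1.0 kcal/mol; either member's barrier starts from the reactant at its lowest located minimum; both kinds of energy are computed on one set of geometries, optimised at B3LYP-D3(BJ)/def2-SVP, with the harmonic frequencies from there; every barrier below is computed at B3LYP-D3(BJ)/def2-SVP in the gas phase; the free energies are for 298.15 K, each molecule taken as an ideal gas at 1 atm.

The barriers in electronic energy are 25.2 kcal/mol for the 3-chlorophenyl member and 28.6 kcal/mol for the cyclopropyl member: the two lie 3.4 kcal/mol apart, and the 3-chlorophenyl member has the lower barrier.

The 3-chlorophenyl member's barrier stands at 23.7 kcal/mol and the cyclopropyl member's at 26.4 kcal/mol in free energy; between the two lies a gap of 2.7 kcal/mol, the 3-chlorophenyl member being the lower.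

Going from electronic energy to free energy, the barrier of the 3-chlorophenyl member moves by -1.5 kcal/mol, that of the cyclopropyl member by -2.2 kcal/mol; the gap, the cyclopropyl member's barrier less the 3-chlorophenyl member's, goes from +3.4 kcal/mol to +2.7 kcal/mol: a move of 0.7 kcal/mol.

Taking the counted pairs of the class together, 59 pairs of 47 reactions, the sizes of the moves have these medians: 1.9 kcal/mol for a barrier, 0.4 kcal/mol for a gap; for eight of ten gaps the move is 0.9 kcal/mol or less; of the 44 pairs whose gap is called in electronic energy, the order in free energy is the same in 44, the reverse in none and too close to call in none; this pair is one of those counted.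

Where a further pair of the class comes in, what the gap is in electronic energy serves as the estimate in free energy, and eight of ten stay within 0.9 kcal/mol of that; a single barrier is another matter: its median move, 1.9 kcal/mol, is at least twice the gap's, 0.4 kcal/mol; the 0.9 kcal/mol comes from the spread of the gaps' moves and says nothing of the error of the harmonic treatment.

This pair's own move of the gap, 0.7 kcal/mol, lies within the 0.9 kcal/mol that covers eight cases of ten; the pair's order holds: the 3-chlorophenyl member has the lower barrier in electronic energy and in free energy.

How often such an estimate holds was counted on some computed cases of the class; for further cases it may hold less often.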